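The forecaster could see the drawn structures, the list of bonds that change, and the method to be used. It could see no energy, no length and no bond order. The reactant is `CCN(O)C=O`, with labels `O=[CH:1][N:9](O)[CH2:3][CH3:6]`. N9 carries a hydroxyl group, the formyl carbon C1 and the methylene carbon C3, and C3 carries the methyl carbon C6. The products are `C=NO` and `CC=O`.

What must happen can be read from the drawing. C6-C1 forms. C3-C6 breaks, and N9-C1 breaks. C3-N9 rises to a double bond. The methyl group passes from the methylene carbon to the formyl carbon, and the molecule falls into two fragments. The reacting atoms C6, C3, N9 and C1 form a ring of four atoms at the transition state.

How high would the barrier be? The forecaster reasoned that a methyl group is a poor migrating group in a cyclic arrangement of four centres, because its carbon would have to bridge two centres in a nearly trigonal geometry. It thought the orbital overlap in such a ring would be poor. The forecaster judged that the hydroxyl group on nitrogen might help the new double bond along, and that the carbonyl oxygen might help the formyl carbon to take up the methyl group. It expected neither effect to make up for the cost of the bridging methyl, so it expected a very high barrier.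

Where on the path would the transition state lie? The forecaster reasoned that the bonds lost and the bonds won should roughly balance, so the transition state should be central.

How long would the two partial bonds to the methyl carbon be? The forecaster pictured the methyl carbon about equally distant from origin and destination, with both partial bonds stretched. It expected the new bond to the formyl carbon to be slightly the longer of the two.

Now the geometry. At the outset the optimised structure has C3-C6 measuring 1.53 Å at the reactant end of the path and N9-C1 measuring 1.37 Å. At the saddle point the new bond appears as C6-C1 measuring 2.03 Å at the transition state. On this distance, the forecast of 2.18 Å for C6-C1 was 0.15 Å too long, which counts as a hit.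

The bond from the methyl carbon back to its origin is the next question. The calculation finds C3-C6 measuring 2.21 Å. The forecast of 2.08 Å for C3-C6 was 0.13 Å too short, which counts as a hit. Set side by side, C3-C6 at the transition state, 2.21 Å, is longer than C6-C1, 2.03 Å. The forecast that the new bond would be slightly the longer of the two does not hold. The third bond of the ring shows up as N9-C1 measuring 1.78 Å at the transition state.

How far have the bonds come? A word on definitions is needed here: bond orders are Wiberg bond orders in the IAO basis and charges are IAO charges, at B3LYP-D3(BJ)/def2-SVP. For the methyl transfer, C6-C1 has made 43% of its change in bond order at the transition state, and C3-C6 has made 69% of its change in bond order. For the link between nitrogen and the formyl carbon, N9-C1 has made 58% of its change in bond order. The bond that becomes the double bond of `[CH2:3]=[N:9]O` is found as C3-N9 with a bond order of 1.34. Over the whole set, on average the three forming and breaking bonds stand at 57% of their change in bond order. As to the place of the saddle point on the path, the blind forecast that the transition state would be central holds: the transition state is central.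

What remains is the energy. The convention: barriers are counted from the minimum at the reactant end of the path; unless something else is named they are given in electronic energy, in the gas phase, at ωB97M-V/def2-TZVP//B3LYP-D3(BJ)/def2-SVP. The step ends with a reaction energy of 22.1 kcal/mol in electronic energy between the minima at the two ends of the path at ωB97M-V/def2-TZVP//B3LYP-D3(BJ)/def2-SVP in the gas phase. The climb to the ring of four atoms is a barrier in electronic energy above the minimum at the reactant end of the path at ωB97M-V/def2-TZVP//B3LYP-D3(BJ)/def2-SVP in the gas phase that comes to 97.4 kcal/mol. Against that number, the blind forecast of 66.0 kcal/mol for the barrier in electronic energy above the minimum at the reactant end of the path at ωB97M-V/def2-TZVP//B3LYP-D3(BJ)/def2-SVP in the gas phase was 31.4 kcal/mol too low.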